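The methoxycarbonyl member: `COC(=O)[C:1]1=[CH:5][CH:9]=[CH:4][CH2:3][S:6]1>>COC(=O)[C:1](/[CH:5]=[CH:9]\[CH:4]=[CH2:3])=[S:6]`. The 3,5-difluorophenyl member: `Fc1cc(F)cc([C:1]2=[CH:5][CH:9]=[CH:4][CH2:3][S:6]2)c1>>Fc1cc(F)cc([C:1](/[CH:5]=[CH:9]\[CH:4]=[CH2:3])=[S:6])c1`. Each of the two reactions drawn here, read from left to right, is a six-electron ring opening of a 2H-thiopyran, in which the bond from sulfur to the saturated ring carbon breaks, to an open-chain thiocarbonyl compound with a cis middle double bond.

The two structures differ in one group, the substituent on C1: a methoxycarbonyl group, joined through its carbonyl carbon, in the methoxycarbonyl member, and a 3,5-difluorophenyl group, joined through a ring carbon, in the 3,5-difluorophenyl member. All other atoms are the same in both drawings. Each reactant is a six-membered ring of five carbons and one sulfur, closed in the order S6, C1, C5, C9, C4, C3. C1-C5 and C4-C9 are its two double bonds, C3 is the saturated methylene carbon, and S6 links C3 to C1. In both reactions S6-C3 breaks, and the drawing has no bond forming between atoms that were apart. S6-C1 rises to a double bond, C9-C5 rises to a double bond, and C3-C4 rises to a double bond. C4-C9 drops to a single bond, and C5-C1 drops to a single bond. The varied group sits on C1, which is bonded to S6, one end of the breaking bond, and C1 is next to that bond. Each product is an open chain: C1, bearing the varied group, carries S6 as a terminal thiocarbonyl sulfur and continues through C5, C9 and C4 to a methylene end at C3.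

For either member a barrier is the height above the reactant at its lowest located minimum; no lower barrier is named where the two lie within 1.0 kcal/mol; one set of geometries, from B3LYP-D3(BJ)/def2-SVP, serves both kinds of energy, and the harmonic frequencies come from there too; every barrier below is computed at B3LYP-D3(BJ)/def2-SVP in the gas phase; 298.15 K and 1 atm, ideal gas, are the conditions of the free energies. In electronic energy, the methoxycarbonyl member has a barrier of 28.5 kcal/mol and the 3,5-difluorophenyl member one of 27.4 kcal/mol, a gap of 1.1 kcal/mol with the 3,5-difluorophenyl member as the lower. For the methoxycarbonyl member the barrier in free energy is 26.8 kcal/mol, for the 3,5-difluorophenyl member it is 25.7 kcal/mol; between the two lies a gap of 1.1 kcal/mol, the 3,5-difluorophenyl member being the lower. With the change of the kind of energy the methoxycarbonyl member's barrier moves by -1.7 kcal/mol and the 3,5-difluorophenyl member's by -1.7 kcal/mol; the gap, the 3,5-difluorophenyl member's barrier less the methoxycarbonyl member's, stays at -1.1 kcal/mol: no move, to the tenth. Taking the counted pairs of the class together, 263 pairs of 242 reactions, by size, the median move is 1.6 kcal/mol for a barrier and 0.2 kcal/mol for a gap, and eight gaps of ten move by 0.7 kcal/mol or less; the order that is called in electronic energy, in 160 pairs, stands in free energy in 150, is turned round in none and is too close to call in 10; the count holds this pair too. If a further pair of this class is in question, carry the gap over from electronic energy to free energy unchanged and allow 0.7 kcal/mol, which covers eight cases of ten; a single barrier is another matter: its median move, 1.6 kcal/mol, is at least twice the gap's, 0.2 kcal/mol; the 0.7 kcal/mol comes from the spread of the gaps' moves and holds nothing of the error of the harmonic treatment. Here the gap moves by 0.0 kcal/mol and so lies within the 0.7 kcal/mol that eight of ten keep; the order of the two holds, with the 3,5-difluorophenyl member the lower in electronic energy as in free energy.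

How often such an estimate holds was counted on some computed cases of the class; for further cases it may hold less often.

Outside that comparison, on the same geometries, the more reliable ωB97M-V/def2-TZVP gives electronic barriers of 35.8 kcal/mol for the methoxycarbonyl member and 34.6 kcal/mol for the 3,5-difluorophenyl member.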